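`C#[C:3][C:2](=O)C/[CH:4]=[C:6](/C)O`

Notes on this step, for later. Reactant first. C2 is a ketone carbon and carries the ethynyl group through C3. A methylene links C2 to C4. C4 bears one hydrogen and is double-bonded to C6, and C6 carries a methyl group and a hydroxyl group. As drawn: `C#[C:3][C:2](=O)C/[CH:4]=[C:6](/C)O>>C#[C:3][C@:6](C)(O)[C@@H:4]1C[C:2]1=O`. On the right, C2 and C4 sit with the methylene carbon in a three-membered ring, and C2 keeps its oxygen. C6 now holds the methyl group, the hydroxyl group and the ethynyl group through C3. So C2-C4 forms, C6-C3 forms, C2-C3 breaks, and C6-C4 drops to a single bond. At the transition state the reacting atoms form a ring of four atoms.

From these structures the forecaster reasoned that the enol carbon C6 would attack the alkynyl carbon C3 as the opening event. It reasoned that C2-C3 would then release and that closure of C2-C4 would wait until the alkynyl group had settled on C6. The forecaster thought the cost of building the three-membered ketone would push that closure to the end. The forecaster expected C2-C3 to change before C2-C4. The forecaster concluded that addition, cleavage and closure would give a path in two stages through a single saddle. The forecaster judged the step strongly uphill from the lost conjugation, and it expected a late transition state for that reason. The forecaster reasoned that the lost conjugation and the charge-separated character would set the height of the barrier.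

Convention for everything below: unless something else is named, an energy here is an electronic energy at B3LYP-D3(BJ)/def2-SVP in the gas phase, and a barrier is counted from the minimum at the reactant end of the path. For the bonds, by bond order is meant the Wiberg bond order in the IAO basis.

Now the path. For C2-C4, C6-C3 and C2-C3 on the climb, 27% into the stretch of the path in which the bonds change, the electronic energy at B3LYP-D3(BJ)/def2-SVP in the gas phase stands at 51.4 kcal/mol above the minimum at the reactant end of the path; C2-C4 is 1.87 Å long (bond order 0.28), C6-C3 is 2.16 Å long (0.13), C2-C3 is 1.50 Å long (0.95). The blind forecast that C6 would attack C3 as the opening event does not hold: at this point C2-C4 is further along than C6-C3.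

Where does the transition state lie? The transition state comes at 56% of the stretch of the path in which the bonds change. The blind forecast that the transition state would be late does not hold: judged by how far the bond changes have come, the transition state is central.

How high is that saddle? The calculation finds a barrier in electronic energy above the minimum at the reactant end of the path at B3LYP-D3(BJ)/def2-SVP in the gas phase that comes to 78.2 kcal/mol. Right beside it stands a barrier in electronic energy above the minimum at the reactant end of the path at ωB97M-V/def2-TZVP//B3LYP-D3(BJ)/def2-SVP in the gas phase that comes to 80.5 kcal/mol. On the height, the blind forecast of 45.0 kcal/mol for the barrier in electronic energy above the minimum at the reactant end of the path at B3LYP-D3(BJ)/def2-SVP in the gas phase came out 33.2 kcal/mol too low.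

In what sequence do C2-C4 and C2-C3 change? The blind forecast that C2-C3 would change before C2-C4 along the path does not hold: along the path C2-C4 changes before C2-C3. In numbers, C2-C4 is half changed at 42% of the stretch of the path in which the bonds change, and C2-C3 is half changed at 64% of that stretch.

And the shape of the path as a whole? The blind forecast that the path would run in two stages does not hold: the path has a single stage.

Past the saddle, for the same three bonds C2-C4, C6-C3 and C2-C3, 98% into the stretch of the path in which the bonds change, the electronic energy at B3LYP-D3(BJ)/def2-SVP in the gas phase stands at 46.4 kcal/mol above the minimum at the reactant end of the path; C2-C4 is 1.49 Å long (bond order 0.91), C6-C3 is 1.51 Å long (0.96), C2-C3 is 2.22 Å long (0.08).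

The point at 98% of that stretch is not the path's end: its energy stands 18.2 kcal/mol above the minimum at the product end of the path. The step carries a reaction energy in electronic energy between the minima at the two ends of the path at B3LYP-D3(BJ)/def2-SVP in the gas phase that comes to 28.2 kcal/mol.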